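What does it take for this ring to fall apart, and what does the top of the climb look like: `COC[C@@H:5]1[CH:3]=[CH:2][CH2:6][O:1][S@:8]1=O>>COC/[CH:5]=[CH:3]\[CH:2]=[CH2:6].O=[S:8]=[O:1]`?

The forecaster thought that this ring should be fragile and ready to shed sulfur dioxide. It reasoned that the carbon-sulfur bond should be long and weak, and that the leaving fragment should be a very stable small molecule.

Keep that first thought in mind while you read the ring with me. It has six atoms: S8, C5, C3, C2, C6 and O1. C5 carries the methoxymethyl group, C3 and C2 share the double bond, and S8 carries a second oxygen outside the ring. To reach the products, C5-S8 and C6-O1 must break. C5-C3 and C2-C6 each rise to a double bond, C3-C2 drops to a single bond, and O1-S8 rises to a double bond.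

As drawn, from left to right, this step is a retro-hetero-Diels-Alder loss of sulfur dioxide from a sultine to a diene.

Now follow the rest of the forecaster's reasoning. The forecaster pictured the methoxymethyl group as a weak donor that would help the carbon-sulfur bond stretch a little. The forecaster reasoned that the same group would force the new diene into a cis arrangement, and that this would largely cancel the benefit. The forecaster argued that losing a fragment should bring a favourable entropy term, and that this term should lower the free-energy barrier relative to the enthalpic one. The forecaster inferred a figure for the barrier from these points.

The forecaster turned next to the two breaking bonds. The weaker carbon-sulfur bond should be the one stretched furthest at the saddle point, and the stronger carbon-oxygen bond should trail it. The forecaster thought that the energy released on dissociation should pull the saddle point away from the product side, and that the carbon-sulfur cleavage should pull it the other way. The forecaster concluded that the transition state would be central.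

Now for what the calculation gives. The path has a single stage.

One convention comes in here: unless something else is named, an energy here is a free energy (low modes after Grimme, 1 M) at ωB97M-V/def2-TZVP on geometries from B3LYP-D3(BJ)/def2-SVP in the gas phase, and a barrier is counted from the reactant at its lowest located minimum. This step's numbers are for its endo transition state.

The climb to the saddle point comes out as a 28.6 kcal/mol barrier in free energy (low modes after Grimme, 1 M) above the reactant at its lowest located minimum at ωB97M-V/def2-TZVP//B3LYP-D3(BJ)/def2-SVP in the gas phase. The blind forecast of 27.0 kcal/mol for the barrier in free energy (low modes after Grimme, 1 M) above the reactant at its lowest located minimum at ωB97M-V/def2-TZVP//B3LYP-D3(BJ)/def2-SVP in the gas phase was 1.6 kcal/mol too low, which counts as a hit.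

The step as a whole carries a -4.6 kcal/mol reaction energy in free energy (low modes after Grimme, 1 M) between the separate, relaxed molecules of the two sides at ωB97M-V/def2-TZVP//B3LYP-D3(BJ)/def2-SVP in the gas phase.

Let us take the geometry one bond at a time. The carbon-sulfur bond starts with C5-S8 at 1.87 Å at the reactant end of the path, and the optimised saddle point has C5-S8 at 2.32 Å at the transition state. The forecast of 2.45 Å for C5-S8 was 0.13 Å too long, which counts as a hit.

The carbon-oxygen bond starts with C6-O1 at 1.43 Å at the reactant end of the path, and the same saddle point has C6-O1 at 1.95 Å at the transition state. The forecast of 2.05 Å for C6-O1 was 0.10 Å too long, which counts as a hit. But the guess that the carbon-sulfur bond would be stretched furthest does not hold: C6-O1 has lengthened more than C5-S8.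

The bond orders are of Wiberg's kind, in the IAO basis and the charges are IAO charges, at B3LYP-D3(BJ)/def2-SVP.

Look at the bonds of the new diene first, where the saddle point has a C5-C3 bond order of 1.35 at the transition state, a C2-C6 bond order of 1.40 and a C3-C2 bond order of 1.47. The departing unit has an O1-S8 bond order of 1.10.

The charges on that unit are worth a glance as well. The ring begins with O1 with a charge of -0.57 e at the reactant end of the path and S8 with a charge of 1.24 e. The saddle point has O1 with a charge of -0.68 e at the transition state and S8 with a charge of 1.27 e.

Now return to the two bonds that break. The bond order of C5-S8 at the transition state, 0.37, and that of C6-O1, 0.42, are about the same. C5-S8 stands at 56% of its change in bond order at the transition state, and C6-O1 stands at 56% of its change in bond order. The two breaking bonds have made 56% of their change in bond order on average. The blind forecast that the transition state would be central holds: the transition state is central.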